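On seeing `C[C:5]([CH:9]=O)=[CH2:3]` and `C[C:5](=[C:9]=O)[CH3:3]`, the forecaster thought at once of an intramolecular shift of hydrogen. The drawn structures fix the bookkeeping. In the reactant H9 sits on the aldehyde carbon C9; in the product it sits on C3, the former methylene carbon. C3-H9 forms and C9-H9 breaks. C5-C9 rises to a double bond, and C5-C3 drops to a single bond. The reacting atoms C9, C5, C3 and H9 form a ring of four atoms at the transition state.

The forecaster reasoned that a hydrogen shift through so small a ring would have poor orbital overlap, and it concluded that the barrier should be very high. The forecaster pictured H9 shared between the two carbons, so that both of its distances should be long for bonds from carbon to hydrogen. The forecaster assumed that the product would lie above the reactant in energy, and it inferred that the forming bond should be somewhat shorter than the breaking one at the saddle point. The transition state as a whole was expected to be central.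

The saddle point and the energies are the RGD1 data set's: electronic energies at B3LYP-D3/TZVP in the gas phase, each side as the set optimised it. The set assigned the saddle point to this reaction with a trained classifier and reports no path followed from it at a DFT level. Bond orders (Wiberg, IAO basis) and IAO charges are ours, at B3LYP-D3(BJ)/def2-SVP on the set's geometries.

The geometry of the saddle point comes before the energies. For the forming bond, the optimised structure has C3-H9 at 1.54 Å at the transition state. On that distance, the forecast of 1.42 Å for C3-H9 was 0.12 Å too short, which counts as a hit. The breaking bond appears with C9-H9 at 1.40 Å. The forecast of 1.46 Å for C9-H9 was 0.06 Å too long, which counts as a hit. Set side by side, C9-H9 at the transition state, 1.40 Å, is shorter than C3-H9, 1.54 Å. The forecast that the forming bond would be the shorter of the two does not hold.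

The bond orders describe the same picture in another currency. H9 is bound on both sides, with a C3-H9 bond order of 0.42 at the transition state and a C9-H9 bond order of 0.46. The carbon skeleton of the ring shows a C5-C9 bond order of 1.42 and a C5-C3 bond order of 1.30. Expressed as shares of the change between reactant and product, C3-H9 has made 44% of its change in bond order, and C9-H9 has made 49% of its change in bond order. For the pair, the two forming and breaking bonds have made 47% of their change in bond order on average, and the analysis assigns a synchronicity of 0.94 at the transition state. As to where the saddle point stands between the two sides, the blind forecast that the transition state would be central holds: the transition state is central.

The energies remain. Between the two minima the data set has a reaction energy of 3.2 kcal/mol. For the back reaction there is a reverse barrier of 69.9 kcal/mol above the product. In the forward direction the calculation gives a barrier above the reactant that comes to 73.1 kcal/mol. Regarding this height, the blind forecast of 75.0 kcal/mol for the barrier was 1.9 kcal/mol too high, which counts as a hit.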